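As drawn, `C[C:3]#[N+:8][S-:7].C1C[C:1](=[O:9])C1>>C[C:3]1=[N:8][S:7][O:9][C:1]12CCC2` places a methyl group on C3 of the nitrile sulfide, and C1, the carbonyl carbon of cyclobutanone, carries two ring methylene groups. As drawn, from left to right, this step is a 1,3-dipolar cycloaddition of a nitrile sulfide to a carbonyl group. This way round is one of two ways in which these two partners could add; calculation alone does not settle which way such partners take in an experiment. The three-atom chain C3, N8, S7 has a formal positive charge on N8 and a formal negative charge on S7, and its two ends bond to the carbonyl group: C3-C1 forms and S7-O9 forms. The triple bond C3-N8 drops to a double bond, and the double bond C1-O9 drops to a single bond. The product holds a new five-membered ring free of formal charges, and C1 is now a spiro centre bearing O9, C3 and the two methylene groups of the four-membered ring. Electronic energies in the gas phase, barriers from the separated molecules; both levels on geometries from B3LYP-D3(BJ)/def2-SVP. +5.4 kcal/mol: by so much this step's barrier moves from B3LYP-D3(BJ)/def2-SVP, 17.5 kcal/mol, to ωB97M-V/def2-TZVP, 22.9 kcal/mol. Of its class 52 steps are computed alike: for them that move has a median of +3.0 kcal/mol, and eight of ten lie between +2.0 kcal/mol and +4.0 kcal/mol: this step lies over the upper end of that span. For a next step computed alike, put the ωB97M-V/def2-TZVP barrier at the B3LYP-D3(BJ)/def2-SVP barrier plus the class's median, allowance 1.0 kcal/mol: for eight of ten or more of the counted steps the allowance was enough. The bare distance between this step's two barriers is 5.4 kcal/mol; the median puts the sum at 20.5 kcal/mol, a distance of 2.4 kcal/mol: outside the allowance. This step does not belong to the 52 steps counted.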